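Two bonds have to be made in `C/[N:7]=[N+:4](\C)[N-:6]C(=O)C(F)(F)F.FC(F)(F)[C:9]#[C:3]C(F)(F)F>>C[N:7]1[N:4](C)[N:6](C(=O)C(F)(F)F)[C:3](C(F)(F)F)=[C:9]1C(F)(F)F`: N7-C9 and N6-C3. The step drawn here, read from left to right, is a 1,3-dipolar cycloaddition of an azimine to an alkyne.

Which other bonds change as drawn? N7-N4, a double bond in the azimine, drops to a single bond. C9-C3, a triple bond in the alkyne, drops to a double bond. No bond is drawn as breaking, and every atom of the two molecules stays in the one product.

What is the azimine as drawn? `C/[N:7]=[N+:4](\C)[N-:6]C(=O)C(F)(F)F` is an open chain of three nitrogen atoms, N7, N4 and N6. N7 stands at one end and bears a methyl group. N4, the middle atom, bears a second methyl group and the formal positive charge. N6 stands at the other end, joined to N4 by a single bond. It bears the formal negative charge and a trifluoroacetyl group, a carbonyl carbon that carries a trifluoromethyl group.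

What is the alkyne as drawn? `FC(F)(F)[C:9]#[C:3]C(F)(F)F` is a chain of four carbon atoms with the triple bond in the middle, between C3 and C9. Each of these two atoms bears one trifluoromethyl group and no hydrogen.

Which end meets which carbon? The methyl-bearing end N7 bonds to C9, and the acylated end N6 bonds to C3. The alkyne carries the same group on each carbon. The other pairing gives the same drawn product.

What is new in the product? `CN1C(C(F)(F)F)=C(C(F)(F)F)N(C(=O)C(F)(F)F)N1C` holds a five-membered ring of three nitrogen atoms and two carbon atoms, and the formal charges are gone. Each ring atom keeps the group it brought with it.

Barriers from the complex of the two partners, in electronic energy, in the gas phase, on geometries optimised at B3LYP-D3(BJ)/def2-SVP. Counted from the separated molecules this step's barrier at B3LYP-D3(BJ)/def2-SVP is negative, -0.4 kcal/mol: the two first bind to a complex 10.4 kcal/mol below them, and the saddle point still lies below where they started; so the barriers here count from that complex. The depth of the complex is no sharp number here: in a double-zeta basis close partners borrow each other's basis functions, and that lowers both the complex and the transition state by a few kcal/mol against the separated molecules. This step's barrier reads 10.0 kcal/mol at B3LYP-D3(BJ)/def2-SVP and 12.4 kcal/mol at ωB97M-V/def2-TZVP, a move by +2.4 kcal/mol. The class's own record, 304 steps computed alike: a median move of +3.1 kcal/mol, eight of ten from +1.9 kcal/mol to +4.6 kcal/mol: this step lies inside that span. In eight of ten or more of these steps the class's median, added to the barrier at B3LYP-D3(BJ)/def2-SVP, gave the barrier at ωB97M-V/def2-TZVP to within 1.5 kcal/mol: on a next step of the class computed alike allow for that much. For this step the sum is 13.1 kcal/mol and the barrier at ωB97M-V/def2-TZVP 12.4 kcal/mol: 0.7 kcal/mol apart, within the allowance; taken as it is, the barrier at B3LYP-D3(BJ)/def2-SVP misses that at ωB97M-V/def2-TZVP by 2.4 kcal/mol; this step is one of the 304 steps counted.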